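Start at the reactant end of the path, where every bond still stands as the left side of the scheme draws it. Here is the whole reaction, with the reacting atoms numbered: `C[N+:2](=[CH2:6])[CH2-:4].C[C:1]#[C:5]c1c(F)c(F)c(F)c(F)c1F>>C[N:2]1[CH2:6][C:1](C)=[C:5](c2c(F)c(F)c(F)c(F)c2F)[CH2:4]1`. What kind of step do you have in front of you? As drawn, from left to right, this step is a 1,3-dipolar cycloaddition of an azomethine ylide to an alkyne.

Now take the left side apart. You see two molecules. In one, N2 is the central atom of a chain: it holds a double bond to C6 and a single bond to C4, and it carries a methyl group of its own. The formal charges are drawn as plus on N2 and minus on C4, and both C6 and C4 are methylene ends. In the other molecule, C1 and C5 share a triple bond. C1 carries a methyl group, and C5 carries a benzene ring with five fluorine atoms.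

Now look at the right side. Here everything is one ring of five atoms, and you can walk round it: N2, C6, C1, C5, C4 and back to N2. The methyl group stays on N2, the other methyl group stays on C1, and the fluorinated ring stays on C5. Count what that takes, and you get two new bonds: C6-C1 closes one link and C4-C5 closes the other. C6-N2 drops to a single bond. C1-C5 stands triple on the left and double on the right, so the ring keeps one double bond, between those two atoms.

Those are the drawn ends; the path between them belongs to the calculation. Fix your terms for the walk. The level is B3LYP-D3(BJ)/def2-SVP in the gas phase, the energies are given in electronic energy and a barrier is counted from the complex of the two partners, unless something else is named. By bond order is meant the Wiberg bond order in the IAO basis. The path has a single stage.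

Where does the transition state lie? The transition state lies at 21% of the stretch of the path in which the bonds change. Put your finger on the two bonds that form, C6-C1 and C4-C5: the point at 21% of the stretch of the path in which the bonds change has an electronic energy at B3LYP-D3(BJ)/def2-SVP in the gas phase of 2.5 kcal/mol above the complex of the two partners, with 2.43 Å for C6-C1 (bond order 0.21), 2.67 Å for C4-C5 (0.13).

How high is the barrier? The calculation gives a barrier of 2.5 kcal/mol at B3LYP-D3(BJ)/def2-SVP in the gas phase, in electronic energy, above the complex of the two partners. Right beside it stands a barrier of 3.8 kcal/mol at ωB97M-V/def2-TZVP//B3LYP-D3(BJ)/def2-SVP in the gas phase, in electronic energy, above the complex of the two partners.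

Is this transition state early or late? Early or late is judged here by the bond orders: on average the two forming bonds have come 16% of their way at the transition state (early under 40%, late over 60%), which makes it early; the place on the way, in per cent of the stretch, is a second measure.

Go on along the path and keep to C6-C1 and C4-C5: the point at 75% of the stretch of the path in which the bonds change has an electronic energy at B3LYP-D3(BJ)/def2-SVP in the gas phase of 33.1 kcal/mol below the complex of the two partners, with 1.63 Å for C6-C1 (bond order 0.91), 2.01 Å for C4-C5 (0.70). From the point at 75% of that stretch the energy has 43.4 kcal/mol yet to fall to the minimum at the product end of the path. The step comes out with a -76.5 kcal/mol reaction energy at B3LYP-D3(BJ)/def2-SVP in the gas phase, in electronic energy, between the minima at the two ends of the path.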